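`c1coc([C:2]([CH:6]=[CH2:1])=[O:3])c1.C1[CH:7]=[CH:5]1`

Notes to self on this step. The ring where the bonds change has six atoms: C1, C6, C2, O3, C5 and C7. The reaction as drawn: `c1coc([C:2]([CH:6]=[CH2:1])=[O:3])c1.C1[CH:7]=[CH:5]1>>c1coc([C:2]2=[CH:6][CH2:1][C@H:7]3C[C@H:5]3[O:3]2)c1`. The step drawn here, read from left to right, is a hetero-Diels-Alder reaction of a heterodiene with an alkene.

The left side holds two molecules. One is `[CH2:1]=[CH:6][C:2](=[O:3])c1ccco1`, a ketone with O3 as its carbonyl oxygen and C2 as its carbonyl carbon. C2 carries a vinyl group, made up of C6 and the bare methylene end C1, and a furan ring, joined through the ring carbon beside the furan oxygen. Read along the chain C1, C6, C2, O3, this molecule is the heterodiene, with a double bond at each end. The other molecule is `[CH:5]1=[CH:7]C1`, cyclopropene, and it is the alkene: C7 and C5 are its double-bonded carbons, and the methylene group of the three-membered ring sits on both.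

The right side is one molecule, `[CH:6]1=[C:2](c2ccco2)[O:3][C@@H:5]2C[C@@H:7]2[CH2:1]1`. Two bonds form: C1-C7 joins the vinyl end to one alkene carbon, and O3-C5 joins the carbonyl oxygen to the other. C1-C6 drops to a single bond, C2-O3 drops to a single bond, and C7-C5 drops to a single bond. C6-C2 rises to a double bond. The product's six-membered ring has O3 as its one oxygen and shares an edge with the three-membered ring.

Geometries, harmonic frequencies and energies are all computed at B3LYP-D3(BJ)/def2-SVP in the gas phase; in this class two molecules become one; the two reaction energies told here are taken between the separate, relaxed molecules of the two sides, as the product side's energy less the reactant side's; free energies are for ideal gases at 298.15 K, each species at 1 atm. For this step the calculation gives a reaction energy of -55.4 kcal/mol in electronic energy and of -36.8 kcal/mol in free energy: its correction is +18.6 kcal/mol. By itself the entropy term is +14.5 kcal/mol: of two molecules' translation and rotation only one molecule's is left in the product; the remaining +4.1 kcal/mol of the correction comes from zero-point energy and thermal enthalpy. Over all 22,021 computed steps in which two molecules become one, whatever their class, none larger than 28 non-hydrogen atoms, the median correction is +18.1 kcal/mol, four in five from +16.1 kcal/mol to +19.7 kcal/mol; so a step of no known class is estimated by its electronic reaction energy plus 18.1 kcal/mol, with 2.0 kcal/mol as the margin. That count is mostly of cycloadditions, though, and a whole class of any kind can lie outside its margin, often at about 15 kcal/mol. The 174 steps counted for this class have their median correction at +19.1 kcal/mol, and four in five of the corrections lie between +18.3 kcal/mol and +19.8 kcal/mol; the step told here stands inside that range. The reaction energy in free energy of a further step of this class is estimated by its electronic reaction energy plus 19.1 kcal/mol, the margin being 0.8 kcal/mol (how far that range reaches from its median); neither margin says how accurate a reaction energy is at this level: each measures the spread of the correction. For this step the count of molecules alone leads to -37.3 kcal/mol, the calculation to -36.8 kcal/mol: a gap of 0.5 kcal/mol, inside the count's margin of 2.0 kcal/mol. Worked with the class's median, -55.4 kcal/mol plus 19.1 kcal/mol comes to -36.3 kcal/mol, 0.5 kcal/mol from the computed -36.8 kcal/mol, inside the class's margin of 0.8 kcal/mol; here the two rules come equally near.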